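Notes on one step, drawn in full so I can reason from it later: `COc1cccc(-c2cccc(NC(=O)c3cn4c(n3)C[N@@H+:8]([C@@:11](Oc3ccccc3)(OC(C)(C)C)[O-:4])CC4)c2C#N)c1F.c1[c:3]([nH:1]ccc1)=[O:10]>>C1[N:8](Cc2n(cc(n2)C(Nc2cccc(-c3c(c(OC)ccc3)F)c2C#N)=O)C1)[C@@:11](OC(C)(C)C)([OH:4])Oc1ccccc1.c1ccc[n:1][c:3]1[OH:10]`

The first thing the forecaster thought was that separated charges on nearby atoms would be very costly in the gas phase.

Reading the drawing myself: in the substrate, N8 carries H8 and the positive charge, and N8 is bonded to C11. C11 also holds O4, which carries the negative charge, along with a phenoxy oxygen and a tert-butoxy oxygen. In the pyridone, H1 is on N1, and O10 is double-bonded to C3. In the products, the former H1 is on O4, the former H8 is on O10, and neither N8 nor N1 carries a hydrogen from this exchange. Two bonds form, O4-H1 and H8-O10, and two break, N8-H8 and N1-H1.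

What happens here is a proton relay by way of 2-pyridone that turns a zwitterionic tetrahedral adduct into the neutral form.

The forecaster pictured the pyridone bridging the two charged sites, with N1-H1 donating to O4 and O10 accepting from H8. It argued that the alkoxide at O4 would be a very strong base. It judged that the ammonium at N8 would be a fairly strong acid. The ring of short contacts should be well preorganised. The forecaster reasoned that the heavy atoms would need to move only slightly. It guessed its barrier from these points.

For the lengths, the forecaster reasoned that the driving force would be greatest for delivering H1 to O4. It expected N1-H1 to be substantially stretched at the transition state, with H1 roughly shared with O4. H8 should move only once the pyridone had developed anionic character at O10. N8-H8 should be only modestly lengthened at the saddle point. The forecaster argued that the ammonium would be a strong donor to O10.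

Now the calculation. The energies and coordinates were computed with a neural network potential named OrbMol v2. The measure is gas-phase electronic energy, from the minimum on the reactant side; at the start of the path the molecules lie together as one complex.

How high is the step? The calculation finds a barrier that comes to 6.9 kcal/mol. The blind forecast of 2.5 kcal/mol for the barrier turned out 4.4 kcal/mol too low. Just one starting conformer and arrangement of the partners was followed.

Next, the two bonds that form at the oxygens. The products have an O4-H1 length of 1.00 Å at the path's product end and an H8-O10 distance of 0.99 Å in the path's last minimum. O4-H1 in the transition state, 1.33 Å, is longer than H8-O10, 1.16 Å.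

How far has each bond changed at the saddle point? Bond orders are Wiberg values, by GFN2-xTB. For the new bonds to hydrogen, the computed structure has O4-H1 with a bond order of 0.31 in the transition structure and H8-O10 with a bond order of 0.51. The carbon-oxygen bonds at O4 and O10 appear as C11-O4 with a bond order of 1.18 and O10-C3 with a bond order of 1.29. The two bonds that break come out as N8-H8 with a bond order of 0.36 and N1-H1 with a bond order of 0.57.

Now the lengths of those two breaking bonds, beginning with the ammonium side. The optimised structures have an N8-H8 length of 1.05 Å in the path's first minimum and an N8-H8 distance of 1.36 Å at the transition state. The forecast of 1.15 Å for N8-H8 ended up 0.21 Å too short.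

Last, the pyridone side. Here the computation gives N1-H1 measuring 1.04 Å at the path's start and an N1-H1 distance of 1.17 Å in the transition structure. The forecast of 1.30 Å for N1-H1 turned out 0.13 Å too long. The potential mimics ωB97M-V in def2-TZVPD. A correction fitted to DFT on steps of this kind lowered the energy of the saddle point by three tenths of a kcal/mol. Zero-point energy is not part of the electronic energies, while a hydrogen moves in this step.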